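Question: for the cycloaddition `F[C:4]([CH:8]=[CH2:6])=[CH2:9].O=C[CH:2]=[CH2:5]>>O=C[C@H:2]1[CH2:9][C:4](F)=[CH:8][CH2:6][CH2:5]1`, what is meant by its barrier, and which numbers can carry that name?

Two bonds have to be made: C6-C5 forms and C9-C2 forms. As drawn, C8-C4 rises to a double bond, while C6-C8, C4-C9 and C5-C2 each drop to a single bond. The diene `[CH2:6]=[CH:8][C:4](=[CH2:9])F` carries fluorine on C4, and the partner `[CH2:5]=[CH:2]C=O` carries the aldehyde group on C2. The reacting atoms form a ring of six atoms at the transition state, which is exo, with the diene s-cis. The product is `O=C[C@@H]1CCC=C(F)C1`. How high does this saddle point lie, and how does the answer depend on the kind of energy, the level and the medium?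

A convention comes before any number: what follows is electronic energy at ωB97M-V/def2-TZVP on geometries from B3LYP-D3(BJ)/def2-SVP in the gas phase wherever nothing else is named, with each barrier counted from the separated molecules. In that convention the calculation finds a barrier in electronic energy above the separated molecules at ωB97M-V/def2-TZVP//B3LYP-D3(BJ)/def2-SVP in the gas phase that comes to 19.1 kcal/mol.

Now the kind of energy. With the vibrational ground level included, the same saddle point has a barrier in electronic energy with zero-point energy above the separated molecules at ωB97M-V/def2-TZVP//B3LYP-D3(BJ)/def2-SVP in the gas phase that comes to 21.0 kcal/mol. The thermal step leads to a barrier in enthalpy above the separated molecules at ωB97M-V/def2-TZVP//B3LYP-D3(BJ)/def2-SVP in the gas phase that comes to 20.1 kcal/mol. The free energy of activation is the difference in free energy between the transition state and the chosen starting point, and it is the quantity that enters the rate constant. Here it appears as a barrier in free energy (harmonic, 1 atm) above the separated molecules at ωB97M-V/def2-TZVP//B3LYP-D3(BJ)/def2-SVP in the gas phase that comes to 33.7 kcal/mol. As a shift, going from electronic energy to free energy (harmonic, 1 atm) at B3LYP-D3(BJ)/def2-SVP in the gas phase raises the barrier, counted from the separated molecules, by 14.6 kcal/mol. Treating the low modes differently yields a barrier in free energy (low modes after Grimme, 1 atm) above the separated molecules at ωB97M-V/def2-TZVP//B3LYP-D3(BJ)/def2-SVP in the gas phase that comes to 34.0 kcal/mol. Changing the standard state as well yields a barrier in free energy (low modes after Grimme, 1 M) above the separated molecules at ωB97M-V/def2-TZVP//B3LYP-D3(BJ)/def2-SVP in the gas phase that comes to 32.1 kcal/mol.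

Next the level of theory: on the geometries optimised at B3LYP-D3(BJ)/def2-SVP, the saddle point's and those of the minima on both sides, the barrier in electronic energy above the separated molecules in the gas phase comes to 12.0 kcal/mol at B3LYP-D3(BJ)/def2-SVP, 19.2 kcal/mol at B3LYP/6-31G(d), 16.3 kcal/mol at M06-2X/6-311+G(d,p), 12.2 kcal/mol at PBE0-D3(BJ)/def2-TZVP and 19.1 kcal/mol at ωB97M-V/def2-TZVP. Against the level of the geometry, in electronic energy in the gas phase, the change from B3LYP-D3(BJ)/def2-SVP to B3LYP/6-31G(d)//B3LYP-D3(BJ)/def2-SVP raises the barrier, counted from the separated molecules, by 7.3 kcal/mol. Likewise, in electronic energy in the gas phase, the change from B3LYP-D3(BJ)/def2-SVP to M06-2X/6-311+G(d,p)//B3LYP-D3(BJ)/def2-SVP raises the barrier, counted from the separated molecules, by 4.4 kcal/mol. Further, in electronic energy in the gas phase, the change from B3LYP-D3(BJ)/def2-SVP to PBE0-D3(BJ)/def2-TZVP//B3LYP-D3(BJ)/def2-SVP moves the barrier, counted from the separated molecules, by 0.3 kcal/mol, which counts as about the same.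

The medium remains. For acetonitrile, going from the gas phase to the SMD (solvation model based on density) continuum model of acetonitrile at B3LYP-D3(BJ)/def2-SVP, in electronic energy, moves the barrier, counted from the separated molecules, by 0.0 kcal/mol, which counts as about the same. For toluene, going from the gas phase to the SMD (solvation model based on density) continuum model of toluene at B3LYP-D3(BJ)/def2-SVP, in electronic energy, moves the barrier, counted from the separated molecules, by 0.1 kcal/mol, which counts as about the same.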